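A: On seeing `CC(C)[c:5]1[n:9][n:7][n:1](C)[n:3]1>>CC(C)[C:5]#[N+:3][N-:1]C.[N:9]#[N:7]`, the forecaster thought that the ring would have to be paid for before the triple bond of dinitrogen was formed.

B: Name the step for me, then walk me round the ring as drawn.

A: As drawn, from left to right, this step is a loss of dinitrogen from a 2,5-disubstituted tetrazole to a nitrile imine. The tetrazole is a ring of five atoms. Going round it, one meets C5, N9, N7, N1 and N3. C5 carries the isopropyl group and N1 carries the methyl group. C5-N9 and N1-N7 break, which leaves N7 and N9 as dinitrogen and leaves C5, N3 and N1 as the chain of the nitrile imine.

B: How did the forecaster get from those structures to a barrier?

A: It reasoned that neither substituent would conjugate strongly. The isopropyl group should ease the developing carbon end of the dipole only slightly, and the methyl group should help the charge on N1 only modestly. The forecaster concluded that both groups should do little to bring the barrier down.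

B: And where would the saddle point lie along the path?

A: The forecaster reasoned that the product side should lie uphill in electronic energy, so the transition state should sit toward the products. It pictured both breaking bonds as stretched and the fragments as largely formed, and it expected a late saddle point.

B: Which of the two bonds did it stretch more?

A: The forecaster argued that C5-N9 should be the longer of the two at the saddle point. It reasoned that the carbon end should gain the most from the triple bond growing to N3, and it expected the isopropyl group to ease the charge there.

B: Now the calculation. Take the carbon-nitrogen bond, starting from the ring.

A: The optimised ring has a C5-N9 distance of 1.36 Å at the reactant end of the path. Next comes a C5-N9 distance of 1.82 Å at the transition state. The forecast of 2.05 Å for C5-N9 came out 0.23 Å too long.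

B: And the nitrogen-nitrogen bond that opens?

A: In the same ring the calculation has an N1-N7 distance of 1.33 Å at the reactant end of the path. Then comes an N1-N7 distance of 2.13 Å at the transition state. The forecast of 1.95 Å for N1-N7 came out 0.18 Å too short.

B: Those are distances. What about the bonding at that point?

A: Bond orders are Wiberg bond orders in the IAO basis and charges are IAO charges, at B3LYP-D3(BJ)/def2-SVP. The computed structure carries a bond order of 0.51 for C5-N9 at the transition state and a bond order of 0.35 for N1-N7. The ring bonds that stay have a bond order of 1.91 for C5-N3 and a bond order of 2.50 for N7-N9.

B: How far along does that put the two breaking bonds?

A: C5-N9 has covered 62% of the way to its product bond order, and N1-N7 has covered 73% of the way to its product bond order. The two breaking bonds have made 68% of their change in bond order on average, and the calculation gives a synchronicity of 0.92 at the transition state. The path has a single stage. The blind forecast that the transition state would be late holds: the saddle point is late.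

B: Where does the charge go meanwhile?

A: At the methyl-bearing nitrogen, the calculation sets 0.14 e on N1 at the reactant end of the path beside -0.18 e on N1 at the transition state. At the ring carbon stand 0.18 e on C5 at the reactant end of the path and 0.09 e on C5 at the transition state. The atoms of dinitrogen come next, with -0.23 e on N9 at the reactant end of the path beside -0.08 e on N9 at the transition state. Their partner has -0.10 e on N7 at the reactant end of the path beside -0.06 e on N7 at the transition state.

B: Now the energies. How do the two ends of the step compare?

A: Unless something else is named, an energy here is an electronic energy at ωB97M-V/def2-TZVP on geometries from B3LYP-D3(BJ)/def2-SVP in the gas phase, and a barrier is counted from the reactant at its lowest located minimum. The two sides differ by a reaction energy of 28.3 kcal/mol in electronic energy between the separate, relaxed molecules of the two sides at ωB97M-V/def2-TZVP//B3LYP-D3(BJ)/def2-SVP in the gas phase.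

B: Does a continuum medium change the climb?

A: Going from the gas phase to the SMD (solvation model based on density) continuum model of acetonitrile at B3LYP-D3(BJ)/def2-SVP, in electronic energy, raises the barrier, counted from the reactant at its lowest located minimum, by 3.7 kcal/mol. For the other solvent, going from the gas phase to the SMD (solvation model based on density) continuum model of toluene at B3LYP-D3(BJ)/def2-SVP, in electronic energy, raises the barrier, counted from the reactant at its lowest located minimum, by 2.2 kcal/mol.

B: And the climb itself, method by method, in the gas phase?

A: The barrier in electronic energy above the reactant at its lowest located minimum in the gas phase, always with the saddle point and the minima on both sides as optimised at B3LYP-D3(BJ)/def2-SVP, comes to 44.2 kcal/mol at B3LYP-D3(BJ)/def2-SVP, 49.8 kcal/mol at M06-2X/6-311+G(d,p), 53.0 kcal/mol at PBE0-D3(BJ)/def2-SVP, 51.6 kcal/mol at ωB97X-D/def2-TZVP and 51.0 kcal/mol at ωB97M-V/def2-TZVP. The blind forecast of 43.0 kcal/mol for the barrier in electronic energy above the reactant at its lowest located minimum at ωB97M-V/def2-TZVP//B3LYP-D3(BJ)/def2-SVP in the gas phase came out 8.0 kcal/mol too low.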